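Take the two molecules as you would draw them on the board: `C[C:9](N)=[CH2:3]` and `C[CH:8](C)C`. What sits on the reacting atoms? In the first, C9 carries a methyl group and an amino group, and a double bond joins it to the methylene carbon C3. In the second, C8 carries three methyl groups and one hydrogen, H8. The reaction as drawn is `C[C:9](N)=[CH2:3].C[CH:8](C)C>>C[C:9](N)([CH3:3])[C:8](C)(C)C`. Which bonds change? C8-H8 breaks, H8-C3 forms, C8-C9 forms, and C9-C3 drops to a single bond. So H8 moves from C8 over to C3, and C8 ends up joined to C9. The reacting atoms C8, H8, C3 and C9 make up a ring of four atoms at the transition state.

What would you expect from these structures alone? The forecaster reasoned that orbital symmetry would not favour a four-centre addition of this kind, and that the barrier would suffer for it. The forecaster judged that C3 would want H8 as a proton, and that C8 would make a poor nucleophile toward C9. It expected the C8-H8 bond to stretch and H8 to migrate toward C3, with C8-C9 forming mostly after the transition state. The forecaster reasoned that C8-C9 would still have to be partly built at the transition state, so that state should sit late. The path should then run in two stages.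

Now to the calculation, and a word on the terms. What follows is electronic energy at B3LYP-D3(BJ)/def2-SVP in the gas phase wherever nothing else is named, with each barrier counted from the complex of the two partners. Also, the bond orders are of Wiberg's kind, in the IAO basis.

Start with H8 and the two carbons that share it, and keep an eye on C8 and C9. 1% into the stretch of the path in which the bonds change, the electronic energy at B3LYP-D3(BJ)/def2-SVP in the gas phase stands at 34.9 kcal/mol above the complex of the two partners; H8-C3 is 1.88 Å long (bond order 0.03), C8-C9 is 2.60 Å long (0.01), C8-H8 is 1.07 Å long (0.81).

Where does the transition state lie? The transition state lies at 21% of the stretch of the path in which the bonds change. On the position of that saddle, the blind forecast that the transition state would be late does not hold: the three forming and breaking bonds have made 47% of their change in bond order at the transition state, on average: by that measure (under 40% early, over 60% late) it is central; where it lies on the way, in per cent of the stretch, is another measure.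

Now look at the three bonds there. At the transition state, H8-C3 is less advanced than C8-H8, and at the transition state, H8-C3 is further along than C8-C9. Turning to the sequence: the blind forecast that C8-H8 would change before C8-C9 along the path has the numbers leaning in its favour: they put C8-H8 ahead, though not by enough on every measure for a firm call. The forecast that the path would run in two stages does not hold: the path runs in one stage.

How high is the climb? You get a barrier of 85.5 kcal/mol in electronic energy above the complex of the two partners at ωB97M-V/def2-TZVP//B3LYP-D3(BJ)/def2-SVP in the gas phase. Beside it stands a barrier of 81.7 kcal/mol in electronic energy above the complex of the two partners at B3LYP-D3(BJ)/def2-SVP in the gas phase. The blind forecast of 60.0 kcal/mol for the barrier in electronic energy above the complex of the two partners at B3LYP-D3(BJ)/def2-SVP in the gas phase was 21.7 kcal/mol too low.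

Go on past the saddle and look once more at C8-C9 and at the hydrogen on C3. 97% into the stretch of the path in which the bonds change, the electronic energy at B3LYP-D3(BJ)/def2-SVP in the gas phase stands at 13.1 kcal/mol above the complex of the two partners; H8-C3 is 1.10 Å long (bond order 0.96), C8-C9 is 2.01 Å long (0.78), C8-H8 is 2.63 Å long (0.00).

The point at 97% of that stretch is not the path's end: its energy stands 23.9 kcal/mol above the minimum at the product end of the path. The step has a -10.8 kcal/mol reaction energy in electronic energy between the minima at the two ends of the path at B3LYP-D3(BJ)/def2-SVP in the gas phase.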